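`C[c:7]1c(=O)o[cH:2][cH:9][cH:5]1.c1csc([C:1]#[CH:4])c1`

The question is how the group on C7 alters the barrier when a six-membered lactone adds a thienyl alkyne across C2 and C7, and which other quantity changes along with that barrier.

In `C[c:7]1[cH:5][cH:9][cH:2]oc1=O`, C7 carries the methyl group and stands next to the lactone carbonyl carbon, while C2 carries a hydrogen and stands next to the ring oxygen. The other two ring carbons, C5 and C9, each carry a hydrogen and link C7 to C2. In the alkyne `[CH:4]#[C:1]c1cccs1`, C1 carries the thienyl ring and C4 carries a hydrogen. The alkyne is the same in all four members. The lactone varies: `CO[c:7]1[cH:5][cH:9][cH:2]oc1=O` has a methoxy group on C7, `O=c1occcc1Cl` has a chloro group and `O=c1occcc1C(F)(F)F` has a trifluoromethyl group. The methyl and trifluoromethyl groups are attached through a carbon atom, the methoxy group through an oxygen atom and the chloro group through the chlorine atom itself.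

Drawn for the methyl member, the reaction is `C[c:7]1c(=O)o[cH:2][cH:9][cH:5]1.c1csc([C:1]#[CH:4])c1>>C[C@:7]12C(=O)O[C@H:2]([CH:9]=[CH:5]1)[CH:4]=[C:1]2c1cccs1`. In every member two bonds form, C7-C1 and C2-C4. C5-C9 rises to a double bond, C1-C4 drops from a triple to a double bond, C7-C5 drops to a single bond and C9-C2 drops to a single bond. The varied group stands directly on a reacting atom and stays there: in the product `C[C@:7]12[CH:5]=[CH:9][C@H:2]([CH:4]=[C:1]1c1cccs1)OC2=O`, C7 is bonded to the group, the carbonyl carbon, C5 and C1.

The forecaster reasoned that the ring would be electron poor and that the thienyl group would make the alkyne electron rich. It reasoned that the main frontier interaction should run from the alkyne toward the ring. A group that lowers the ring's empty orbital should then lower the barrier, and a group that pushes electron density into the ring should raise it. The trifluoromethyl group was expected to make the ring poorest in electrons and to give the lowest barrier. The chloro group was expected to withdraw less through partial lone-pair donation and to come second. The methyl group should offer little activation and should come third. The methoxy group should donate most strongly and should give the highest barrier.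

For the energies, what follows is electronic energy at ωB97M-V/def2-TZVP on geometries from B3LYP-D3(BJ)/def2-SVP in the gas phase wherever nothing else is named, with each barrier counted from the separated molecules. On the barriers themselves, the blind forecast that the barriers would rise in the order the trifluoromethyl member, the chloro member, the methyl member and the methoxy member does not hold: in rising order of the barrier in electronic energy above the separated molecules at ωB97M-V/def2-TZVP//B3LYP-D3(BJ)/def2-SVP in the gas phase: the methoxy member, 20.3 kcal/mol, and the chloro member, 20.8 kcal/mol, about the same; the methyl member, 22.1 kcal/mol; the trifluoromethyl member, 24.0 kcal/mol. The four barriers cover a range of 3.7 kcal/mol between the lowest and the highest value of the barrier in electronic energy above the separated molecules at ωB97M-V/def2-TZVP//B3LYP-D3(BJ)/def2-SVP in the gas phase in the series.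

The next quantity to set beside the barrier is the reaction energy. In the calculation, in rising order of the reaction energy in electronic energy between the separate, relaxed molecules of the two sides at ωB97M-V/def2-TZVP//B3LYP-D3(BJ)/def2-SVP in the gas phase: the methoxy member, -36.8 kcal/mol, and the chloro member, -36.5 kcal/mol, and the methyl member, -36.4 kcal/mol, and the trifluoromethyl member, -36.4 kcal/mol, about the same.

The transition state comes next. By bond order is meant the Wiberg bond order in the IAO basis, at B3LYP-D3(BJ)/def2-SVP. The transition state is early in all four members. The two forming bonds have made 31% of their change in bond order on average at the transition state of the chloro member, and the two forming bonds have made 32% of their change in bond order on average at the transition state of the trifluoromethyl member. The two forming bonds have made 32% of their change in bond order on average at the transition state of the methyl member, and the two forming bonds have made 32% of their change in bond order on average at the transition state of the methoxy member.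

How evenly do the two forming bonds change? The calculation assigns a synchronicity of 0.47 at the transition state of the methoxy member and a synchronicity of 0.45 at the transition state of the methyl member. For the other two members it assigns a synchronicity of 0.41 at the transition state of the chloro member and a synchronicity of 0.33 at the transition state of the trifluoromethyl member. Between the two forming bonds, C2-C4 is further along than C7-C1 at the transition state of the trifluoromethyl member, and at the transition state of the methoxy member, C2-C4 is further along than C7-C1.

The optimised structures give the distances of these two bonds. In rising order of the length of C2-C4 at the transition state: the trifluoromethyl member, 1.88 Å; the methyl member, 1.93 Å, and the chloro member, 1.94 Å, and the methoxy member, 1.96 Å, about the same. At the carbon that carries the varied group, in rising order of the length of C7-C1 at the transition state: the methoxy member, 2.70 Å; the methyl member, 2.82 Å, and the chloro member, 2.83 Å, about the same; the trifluoromethyl member, 3.10 Å.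

Does the length of C7-C1 at the transition state go along with the barrier?

Among the four members, in every pair that differs in both, the lower barrier in electronic energy above the separated molecules at ωB97M-V/def2-TZVP//B3LYP-D3(BJ)/def2-SVP in the gas phase goes with the shorter C7-C1 distance at the transition state; in one further pair the barrier differs though that distance does not.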